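The bonds to be made and broken are named by the labels of `CC(C)(C)[S@:1](=O)[O:9][CH2:7][CH:5]=[CH2:4]>>CC(C)(C)[S@@:1](=O)([CH2:4][CH:5]=[CH2:7])=[O:9]`: C4-S1 forms and C7-O9 breaks. The step drawn here, read from left to right, is a [2,3] rearrangement of an allyl sulfinate to an allyl sulfone. The reactant is an ester of a sulfinic acid. Its S1 carries a tert-butyl group, one doubly bonded oxygen and the singly bonded O9, and it also has a lone pair, which makes S1 a stereocentre. From O9 the allyl chain runs through the methylene carbon C7 to the alkene carbons C5 and C4, with C4 as the terminal methylene. The product is a sulfone, in which S1 has four substituents: the tert-butyl group, two doubly bonded oxygens and C4. Its two oxygens are alike, and S1 is no stereocentre there. The chain now runs from S1 through C4 and C5 to C7, which has become the terminal methylene. C5-C7 rises to a double bond, C4-C5 drops to a single bond, and O9-S1 rises to a double bond. At the saddle point S1, O9, C7, C5 and C4 form a ring of five atoms. No structure was relaxed in a solvent model: each such model acts on the gas-phase geometries as they are; barriers are told in electronic energy, at B3LYP-D3(BJ)/def2-SVP; barriers are heights above the reactant at its lowest located minimum. For this step a barrier of 34.7 kcal/mol in the gas phase stands beside one of 31.0 kcal/mol in a conductor-like polarizable continuum model of acetonitrile, and the shift is -3.7 kcal/mol. Taking the 96 counted steps of the class together, the same change of medium shifts the barrier by -3.2 kcal/mol in the median, and by -4.4 kcal/mol to -2.5 kcal/mol in eight of ten; this step belongs to those counted and lies within that span. As for a further step of this class, the barrier in the conductor-like model of acetonitrile is estimated as the one in the gas phase less 3.2 kcal/mol, plus or minus 1.2 kcal/mol, the farthest that the span runs from its median; the margin takes up the spread of the shift: how near a continuum model comes to a real solvent is another matter. Carried out on this step, the rule gives 34.7 kcal/mol less 3.2 kcal/mol, that is 31.5 kcal/mol; the barrier computed in the conductor-like model of acetonitrile is 31.0 kcal/mol, and that leaves 0.5 kcal/mol, inside the margin; the barrier in the gas phase, left as it is, lies 3.7 kcal/mol from the value computed in the conductor-like model of acetonitrile.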